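`CC[C:5]#[N+:9][N-:8]/[CH:2]=[CH:6]/C`

Note to self, groups at the reacting atoms: C5 carries an ethyl group, C6 a methyl group and one hydrogen, and C2 one hydrogen, as drawn in `CC[C:5]#[N+:9][N-:8]/[CH:2]=[CH:6]/C>>CC[C:5]1=[N:9][N:8]=[CH:2][C@H:6]1C`.

As drawn, from left to right, this step is a 1,5-electrocyclisation of an N-vinyl nitrile imine.

The reactant is an open chain: C5 is triple-bonded to N9, N9 is bonded to N8, N8 is bonded to C2, and C2 is double-bonded to C6, with that double bond drawn trans. N9 bears the formal plus charge and N8 the formal minus charge. The product is neutral as drawn, a five-membered ring of three carbons and two neighbouring nitrogens. C5-C6 is the new bond, and it closes that ring. N8-C2 rises to a double bond, and C2-C6 drops to a single bond. C5-N9 is triple on the left and double on the right. No atom leaves its partner. C6 is a stereocentre in the product, drawn as one enantiomer.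

The energies are electronic, in the gas phase; reaction energies are differences between the reactant and the product, each at its lowest located minimum; both levels are run on one set of geometries, from B3LYP-D3(BJ)/def2-SVP.

At B3LYP/def2-SVP this step's reaction energy is -33.1 kcal/mol; at B3LYP-D3(BJ)/def2-SVP it is -36.1 kcal/mol; that is a shift of -3.0 kcal/mol.

Among the 153 steps counted for this class, the shift has a median of -1.8 kcal/mol, eight of ten from -2.5 kcal/mol to -0.8 kcal/mol; this step is among those counted and lies under that span.

For a further step of this class, take 1.8 kcal/mol off its reaction energy at B3LYP/def2-SVP to estimate the one at B3LYP-D3(BJ)/def2-SVP, with a margin of 1.0 kcal/mol (how far that span reaches from its median); it is the shift's spread that the margin measures: how near either level comes to the true value is another matter; 1.0 kcal/mol of margin on a median of 1.8 kcal/mol is more than half: what carries to a further step is the direction of the shift more than its size.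

Worked on this step, -33.1 kcal/mol less 1.8 kcal/mol makes -34.9 kcal/mol; at B3LYP-D3(BJ)/def2-SVP the calculation gives -36.1 kcal/mol, 1.2 kcal/mol away, outside the margin; if the 1.8 kcal/mol is left out, the gap comes to 3.0 kcal/mol. On the same geometries the more reliable ωB97M-V/def2-TZVP gives this step a reaction energy of -48.6 kcal/mol.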